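As drawn, the reactant `C[N-:3]/[O+]=[CH:8]\[NH2:1]` carries a formal negative charge on N3 and a formal positive charge on the oxygen next to it. N3 bears a methyl group on its other side. The oxygen is drawn with a double bond to C8, and C8 holds one hydrogen and the amino nitrogen N1. H1 is one of the two hydrogens on N1. In the product `[H]/[N:1]=[CH:8]/O[NH:3]C` no formal charges remain: the former H1 stands on N3, the oxygen is singly bonded to both of its neighbours, and N1 keeps one hydrogen and is drawn as an imine nitrogen.

The bookkeeping is short. N3-H1 forms and N1-H1 breaks, and the whole event is the passage of one hydrogen from the amino nitrogen to the charged nitrogen within a single molecule. C8-N1 rises to a double bond in the drawn structures, while the double bond from the oxygen to C8 is drawn single in the product.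

Three questions are left open by the drawings. Where on the path does the transition state lie? How high is it? Do the two bonds to H1 change as a pair, or one and then the other? A path followed from the reactant end to the product end addresses each of them in turn.

Two conventions are needed for what comes next. For the bonding, the bond orders are of Wiberg's kind, in the IAO basis. For the energies, unless something else is named, an energy here is an electronic energy at B3LYP-D3(BJ)/def2-SVP in the gas phase, and a barrier is counted from the minimum at the reactant end of the path.

The place to look is H1 and its distances to the two nitrogens at the top of the profile. In the computed path, at 38% of the stretch of the path in which the bonds change the electronic energy at B3LYP-D3(BJ)/def2-SVP in the gas phase is 0.5 kcal/mol above the minimum at the reactant end of the path, with N3-H1 at 1.62 Å (bond order 0.23), N1-H1 at 1.10 Å (0.66). On the position of the saddle point, the transition state comes at 38% of the stretch of the path in which the bonds change, and judged by how far the bond changes have come, the transition state is early. The height of this point appears as a barrier of 0.5 kcal/mol in electronic energy above the minimum at the reactant end of the path at B3LYP-D3(BJ)/def2-SVP in the gas phase. A single-point energy on the same geometries yields a barrier of 0.6 kcal/mol in electronic energy above the minimum at the reactant end of the path at ωB97M-V/def2-TZVP//B3LYP-D3(BJ)/def2-SVP in the gas phase.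

Beyond the saddle point the interest moves to the product side. The matter to examine is where H1 stands between N3 and N1 close to the end of the stretch, and what the energy has become there. The calculation finds that at 94% of the stretch of the path in which the bonds change the electronic energy at B3LYP-D3(BJ)/def2-SVP in the gas phase is 23.2 kcal/mol below the minimum at the reactant end of the path, with N3-H1 at 1.04 Å (bond order 0.80), N1-H1 at 1.72 Å (0.10).

The question of sequence remains, and it concerns only the two bonds to H1. As for the profile itself, the path has a single stage. On the order of events within it, along the path N3-H1 and N1-H1 change together.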